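`C[C:6]1=[CH:10][C@H:3]2[C:2](=O)[O:5][C@@H:1]1[CH:8]=[C:4]2c1ccccn1`

C1 and C3, the two bridgeheads that lose the lactone bridge, each carry one hydrogen and no other group; a methyl group sits next door on C6, and a pyridine ring, joined through the carbon beside its nitrogen, sits next door on C4. Reaction as drawn: `C[C:6]1=[CH:10][C@H:3]2[C:2](=O)[O:5][C@@H:1]1[CH:8]=[C:4]2c1ccccn1>>C[c:6]1[cH:10][cH:3][c:4](-c2ccccn2)[cH:8][cH:1]1.O=[C:2]=[O:5]`. The step drawn here, read from left to right, is a retro-Diels-Alder loss of carbon dioxide from the bicyclic adduct of a 2-pyrone and an alkyne. The reactant `C[C:6]1=[CH:10][C@H:3]2[C:2](=O)[O:5][C@@H:1]1[CH:8]=[C:4]2c1ccccn1` is a bicycle with C3 and C1 as bridgeheads, joined by three bridges of two atoms each. One bridge is C10 and C6, with a drawn double bond; another is C4 and C8, also with a drawn double bond; the third is the lactone bridge, with C2 as the carbonyl carbon and O5 as the ring oxygen. Any two bridges close a six-membered ring. Two bonds break: C3-C2 at one bridgehead and C1-O5 at the other. The lactone bridge leaves as `O=[C:2]=[O:5]`, in which O5-C2 rises to a double bond and C2 now bears two doubly bound oxygens. The other product is `C[c:6]1[cH:10][cH:3][c:4](-c2ccccn2)[cH:8][cH:1]1`. New in it is a benzene ring of C6, C10, C3, C4, C8 and C1: C3-C10, C3-C4, C6-C1 and C1-C8 gain double-bond character, and the drawn double bonds C10-C6 and C4-C8 become ring bonds of the same kind. C3 and C1 are now ring carbons bearing one hydrogen each, and the methyl group on C6 and the pyridine ring on C4 stand opposite each other across that ring. Gas phase, electronic energies, barriers from the reactant at its lowest located minimum; the geometries come from B3LYP-D3(BJ)/def2-SVP. From B3LYP-D3(BJ)/def2-SVP to ωB97M-V/def2-TZVP this step's barrier goes from 14.9 kcal/mol to 19.3 kcal/mol: by +4.4 kcal/mol. That move has a median of +4.8 kcal/mol in its class (357 steps computed alike) and runs from +4.3 kcal/mol to +5.3 kcal/mol in eight of ten: this step lies inside that span. What carries over to a next step computed alike is the barrier at B3LYP-D3(BJ)/def2-SVP plus the class's median, with an allowance of 0.5 kcal/mol, as an estimate of the barrier at ωB97M-V/def2-TZVP: of the steps counted, eight of ten or more bear that out. Two distances for this step: 4.4 kcal/mol between its barriers at B3LYP-D3(BJ)/def2-SVP and at ωB97M-V/def2-TZVP as they stand, 0.4 kcal/mol once the median is added (19.7 kcal/mol): the latter is within the allowance. This step is itself among the 357 steps counted.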